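`FC(F)(F)[C:9]#[N+:5][O-:4].CC/[CH:7]=[CH:1]/C=O>>CC[C@H:7]1[C:9](C(F)(F)F)=[N:5][O:4][C@@H:1]1C=O`

`[CH:9]#[N+:5][O-:4].CC/[CH:7]=[CH:1]/C=O>>CC[C@@H:7]1[CH:9]=[N:5][O:4][C@H:1]1C=O`

One class holds both reactions shown: taken from left to right as drawn, either one is a 1,3-dipolar cycloaddition of a nitrile oxide to an alkene.

The trifluoromethyl member and the hydrogen member share one left-hand molecule, whose C7-C1 double bond carries an ethyl group on C7 and a formyl group on C1. The other left-hand molecule of each member is a nitrile oxide: a chain of C9, N5 and O4, with a triple bond C9-N5, a positive formal charge on N5 and a negative one on O4. The right-hand side of each member is one neutral molecule, a five-membered ring of C1, C7, C9, N5 and O4. Two bonds are new on that side: C9-C7 and O4-C1. C9-N5 drops to a double bond, and C7-C1 drops to a single bond. No bond of the left-hand side is lost, and the formal charges on N5 and O4 are gone. The one group that is changed stands on C9: a trifluoromethyl group in the trifluoromethyl member, a hydrogen atom in the hydrogen member. On each side of each reaction this group sits directly on an atom whose bonds change, and on the right-hand side that atom is the ring carbon joined to C7 and N5. The bond from the group to C9 is itself drawn alike on both sides.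

Reactants and products keep the structures optimised at B3LYP-D3(BJ)/def2-SVP, at whichever level their energy is computed; the four reaction energies are electronic energies, computed for the gas phase; two reaction energies within 1.0 kcal/mol of each other are too close to call; otherwise the more negative one is named as the lower; right-hand side less left-hand side, taken between the separate, relaxed molecules of the two sides: that is either member's reaction energy.

Taken at M06-2X/def2-TZVP, the reaction energy is -47.8 kcal/mol in the trifluoromethyl member's case and -40.8 kcal/mol in the hydrogen member's; the trifluoromethyl member's reaction energy is the lower of the two, by 7.0 kcal/mol.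

For the reaction energy at ωB97M-V/def2-TZVP the calculation returns -51.1 kcal/mol for the trifluoromethyl member and -44.2 kcal/mol for the hydrogen member; the difference comes to 6.9 kcal/mol, and the lower value belongs to the trifluoromethyl member.

The difference, the hydrogen member's reaction energy less the trifluoromethyl member's, is itself a reaction energy: that of a formal exchange, the hydrogen member's reaction run forwards and the trifluoromethyl member's run backwards.

Putting ωB97M-V/def2-TZVP in place of M06-2X/def2-TZVP shifts the trifluoromethyl member's reaction energy by -3.3 kcal/mol and the hydrogen member's by -3.4 kcal/mol; the difference was +7.0 kcal/mol and becomes +6.9 kcal/mol: a change of 0.1 kcal/mol.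

For this class the count runs over 865 pairs, which draw on 961 reactions: by size, reaction energies shift by 4.3 kcal/mol in the median and differences change by 0.3 kcal/mol; eight in ten differences change by no more than 0.7 kcal/mol; ranking is possible at M06-2X/def2-TZVP for 595 pairs: at ωB97M-V/def2-TZVP the ranking comes out the same in 561, opposite in none, too close to call in 34; that count includes this pair.

Given a further pair from this class, take the difference as it stands at M06-2X/def2-TZVP and use that value at ωB97M-V/def2-TZVP: eight pairs out of ten stay within 0.7 kcal/mol; of the 595 ranked pairs the ranking survives in 561; one reaction energy alone shifts by 4.3 kcal/mol in the median, at least double the 0.3 kcal/mol of a difference; the 0.7 kcal/mol reflects how the differences scatter, not how accurate either level is.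

The rule, applied to this pair, misses by 0.1 kcal/mol, within the 0.7 kcal/mol allowed; at M06-2X/def2-TZVP as at ωB97M-V/def2-TZVP, the lower reaction energy belongs to the trifluoromethyl member.

How often such an estimate holds was counted on some computed cases of the class; for further cases it may hold less often.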